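What could be seen in advance was limited to the structures, the bonds that change, the level and the medium; no number of the calculation was in view. The reaction as drawn is `FC(F)(F)c1ccc(/[CH:3]=[CH:8]/[CH2:1][S:9][C:5]#[N:7])cc1>>FC(F)(F)c1ccc([C@H:3]([N:7]=[C:5]=[S:9])[CH:8]=[CH2:1])cc1`. The step drawn here, read from left to right, is a [3,3]-sigmatropic rearrangement of an allylic cyanate or thiocyanate to an isocyanate or isothiocyanate. In the reactant, S9 is bonded to C1 of the allyl chain and to C5, and C5 carries N7 as the cyano group. C3 and C8 share the double bond, and C3 carries the aryl ring with its trifluoromethyl group. Reading across the arrow, N7-C3 forms and S9-C1 breaks, C1-C8 and C5-S9 rise to double bonds, N7-C5 drops from a triple to a double bond and C8-C3 drops to a single bond. The six atoms N7, C5, S9, C1, C8 and C3 form the ring of the transition state.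

The forecaster reasoned from these features alone. The aryl ring on C3 should stabilize the partial radical or cationic character at that carbon. The trifluoromethyl group should slightly temper that help. The forecaster inferred its barrier from a shift through a six-membered array containing heteroatoms, with aryl assistance at the forming centre. The forecaster reasoned that the bond to sulfur is long and soft, so S9-C1 should be stretched well beyond a normal single bond at the transition state. The forecaster expected the forming N7-C3 bond between smaller atoms to be the shorter of the two distances. The forecaster concluded that both bonds would be about equally far along, so the transition state should be central.

Now for the energies: the level is ωB97M-V/def2-TZVP//B3LYP-D3(BJ)/def2-SVP in the gas phase, the energies are given in electronic energy and a barrier is counted from the minimum at the reactant end of the path, unless something else is named. The calculation gives a barrier of 26.9 kcal/mol in electronic energy above the minimum at the reactant end of the path at ωB97M-V/def2-TZVP//B3LYP-D3(BJ)/def2-SVP in the gas phase. The blind forecast of 26.0 kcal/mol for the barrier in electronic energy above the minimum at the reactant end of the path at ωB97M-V/def2-TZVP//B3LYP-D3(BJ)/def2-SVP in the gas phase proved 0.9 kcal/mol too low, which counts as a hit. The overall step carries a -0.3 kcal/mol reaction energy in electronic energy between the minima at the two ends of the path at ωB97M-V/def2-TZVP//B3LYP-D3(BJ)/def2-SVP in the gas phase.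

The geometry comes next. The breaking bond has an S9-C1 distance of 1.88 Å at the reactant end of the path and an S9-C1 distance of 2.80 Å at the transition state in the optimised structures. On this bond, the forecast of 2.45 Å for S9-C1 proved 0.35 Å too short. The forming bond has an N7-C3 distance of 1.44 Å at the product end of the path, and the saddle point has an N7-C3 distance of 2.11 Å at the transition state. The forecast of 2.15 Å for N7-C3 proved 0.04 Å too long, which counts as a hit.

Distances leave open how far each bond has come, and that question needs a further measure: by bond order is meant the Wiberg bond order in the IAO basis, by charge the IAO charge, at B3LYP-D3(BJ)/def2-SVP. The two drawn bonds carry a bond order of 0.32 for N7-C3 at the transition state and a bond order of 0.21 for S9-C1. The cyano end of the ring has a bond order of 1.57 for C5-S9 with a bond order of 2.35 for N7-C5. The allyl end shows a bond order of 1.66 for C1-C8 with a bond order of 1.29 for C8-C3. On the atoms, sulfur carries 0.22 e on S9 at the reactant end of the path and -0.03 e on S9 at the transition state. Nitrogen carries -0.23 e on N7 at the reactant end of the path and -0.32 e on N7 at the transition state.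

Expressed as progress, N7-C3 stands at 33% of its change in bond order, and S9-C1 stands at 77% of its change in bond order. The forecaster expected both bonds to be about equally far along, but their progress proved less even than that, with S9-C1 ahead. On average the two forming and breaking bonds stand at 55% of their change in bond order. The two bonds are linked by a synchronicity of 0.60 at the transition state. At the transition state, N7-C3 is less advanced than S9-C1. As for the sequence, along the path S9-C1 changes before N7-C3. Along the path the bonds change in one stage. Regarding the position of the saddle point, the blind forecast that the transition state would be central holds: the saddle point is central.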